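What barrier does the step `O=C1CC[N+:7](=[CH2:1])[N-:3]1.COC(OC)[C:2]#[CH:6]>>COC(OC)[C:2]1=[CH:6][CH2:1][N:7]2CCC(=O)[N:3]21` have, and what does its transition state look like? The forecaster saw the structures, the bonds that change, the level and the medium, and it saw no number from the calculation. The step drawn here, read from left to right, is a 1,3-dipolar cycloaddition of an azomethine imine to an alkyne. Partner A is `[CH2:1]=[N+:7]1CCC(=O)[N-:3]1`, which bears C1, N3 and N7, and partner B is `[CH:6]#[C:2]C(OC)OC`, which bears C2 and C6.

In partner A, C1 is the methylene carbon doubly bonded to N7, and N3 is the anionic ring nitrogen beside the carbonyl group. In partner B, C6 is the terminal carbon of the triple bond, and C2 carries the dimethyl acetal group. C1-C6 and N3-C2 form, C1-N7 drops to a single bond, and the triple bond C6-C2 becomes a double bond.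

The forecaster reasoned that bending the linear triple bond would cost energy and that partner B would carry no strongly activating group. It thought that a cyclic azomethine imine would be a reactive dipole with a low distortion cost of its own. From these two points the forecaster inferred a figure for the barrier. It reasoned that C6 would be the more polarizable site of the triple bond. The forecaster expected the contact of C6 with C1 to be the dominant orbital interaction, and it expected the acetal group to impede the approach to C2. It therefore expected C1-C6 to be the shorter of the two forming bonds at the transition state. The forecaster pictured both bonds as still long at that point and judged the transition state to be central.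

Now the height of the step. Here the level is ωB97M-V/def2-TZVP//B3LYP-D3(BJ)/def2-SVP in the gas phase, energies are told in electronic energy and a barrier is measured from the separated molecules, save where something else is named. The path runs in one stage. Along this path the calculation gives a 5.2 kcal/mol barrier at ωB97M-V/def2-TZVP//B3LYP-D3(BJ)/def2-SVP in the gas phase, in electronic energy, above the separated molecules. The blind forecast of 16.0 kcal/mol for the barrier in electronic energy above the separated molecules at ωB97M-V/def2-TZVP//B3LYP-D3(BJ)/def2-SVP in the gas phase came out 10.8 kcal/mol too high. For the step as a whole, the computed value is a reaction energy of -60.6 kcal/mol at ωB97M-V/def2-TZVP//B3LYP-D3(BJ)/def2-SVP in the gas phase, in electronic energy, between the separate, relaxed molecules of the two sides.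

The frontier orbitals come next. Partner A offers the HOMO of partner A at -6.2 eV at B3LYP-D3(BJ)/def2-SVP and the LUMO of partner A at -1.7 eV at B3LYP-D3(BJ)/def2-SVP. Partner B offers the HOMO of partner B at -7.5 eV at B3LYP-D3(BJ)/def2-SVP and the LUMO of partner B at 0.7 eV at B3LYP-D3(BJ)/def2-SVP. The gap from the HOMO of partner B to the LUMO of partner A at B3LYP-D3(BJ)/def2-SVP, 5.8 eV, is smaller than the gap from the HOMO of partner A to the LUMO of partner B at B3LYP-D3(BJ)/def2-SVP, 6.9 eV.

Now the carbon-carbon distance: the computed path has C1-C6 at 1.51 Å at the product end of the path and C1-C6 at 2.14 Å at the transition state. The forecast of 2.15 Å for C1-C6 came out 0.01 Å too long, which counts as a hit. Turning to the carbon-nitrogen distance, the same path has N3-C2 at 1.39 Å at the product end of the path and N3-C2 at 2.35 Å at the transition state. The forecast of 2.50 Å for N3-C2 came out 0.15 Å too long, which counts as a hit.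

What remains is the look of the transition state, read from its bonds. By bond order is meant the Wiberg bond order in the IAO basis, by charge the IAO charge, at B3LYP-D3(BJ)/def2-SVP. Among the forming bonds, the bond order of C1-C6 at the transition state, 0.36, is larger than that of N3-C2, 0.23. Among the bonds of the reactants, the optimised structure has C1-N7 with a bond order of 1.39 at the transition state and C6-C2 with a bond order of 2.52. C1-C6 has made 35% of its change in bond order, and N3-C2 has made 21% of its change in bond order. The two forming bonds have made 28% of their change in bond order on average. The blind forecast that the transition state would be central does not hold: the transition state is early.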